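On seeing `O[CH2:3]O.[H]/[N:2]=[CH:4]/[N:5]=[C:7]=C>>C=[C:7](/[N:5]=[CH:4]\[NH2:2])[CH:3](O)O`, the forecaster pictured a concerted group transfer of the ene type. Partner A is `O[CH2:3]O`, which bears C3 and H3, and partner B is `[H]/[N:2]=[CH:4]/[N:5]=[C:7]=C`, which bears N2, C4, N5 and C7. In partner A, C3 carries two hydroxyl groups beside H3. In partner B, a chain runs from N2 through C4 and N5 to C7, and C7 bears a methylene end. The drawing shows C3-C7 and N2-H3 as new bonds and C3-H3 as the bond that breaks. The reacting atoms C3, H3, N2, C4, N5 and C7 form a ring of six atoms.

The forecaster reasoned that the oxygen lone pairs on C3 should push electron density into the C3-H3 bond and make H3 hydride-like. It argued that the central carbon of the cumulene should take up the new carbon-carbon bond readily. It reasoned that N2 should be a good acceptor for the hydrogen. These two demands were thought to reinforce each other, so the forecaster expected no strong polarization in either direction. The forecaster judged that trading a cumulene double bond and a carbon-hydrogen bond for a carbon-carbon and a nitrogen-hydrogen bond would release energy. It reasoned that the cost of organizing a cyclic array around a bending cumulene should still keep the barrier up. The forecaster pictured the carbon-carbon bond as partly formed at the saddle point and the nitrogen-hydrogen bond as stretched. It concluded that the transition state should be central between reactant and product. It guessed a figure for the barrier and for each of the two lengths.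

The computed geometry comes next, beginning with the carbon-carbon contact. The calculation has C3-C7 measuring 2.43 Å at the transition state; the forecast of 2.15 Å for C3-C7 was 0.28 Å too short. The same bond finishes with C3-C7 measuring 1.53 Å at the product end of the path. The nitrogen-hydrogen bond shows N2-H3 measuring 1.26 Å at the transition state, and the forecast of 1.40 Å for N2-H3 was 0.14 Å too long. Its end value is N2-H3 measuring 1.02 Å at the product end of the path. The breaking bond starts with C3-H3 measuring 1.10 Å at the reactant end of the path and reaches C3-H3 measuring 1.47 Å at the transition state.

The question now is how far each bond has come. The bond orders are of Wiberg's kind, in the IAO basis and the charges are IAO charges, at B3LYP-D3(BJ)/def2-SVP. The two forming bonds show a bond order of 0.26 for C3-C7 at the transition state and a bond order of 0.48 for N2-H3. The breaking bond keeps a bond order of 0.37 for C3-H3. Along the chain of partner B stand a bond order of 1.54 for N2-C4, a bond order of 1.31 for C4-N5 and a bond order of 1.58 for C7-N5. In terms of progress, C3-C7 stands at 28% of its change in bond order, N2-H3 stands at 54% of its change in bond order and C3-H3 stands at 60% of its change in bond order. On average the three forming and breaking bonds stand at 47% of their change in bond order. The blind forecast that the transition state would be central holds: this is a central transition state. Along the path the bonds change in one stage. Between the two molecules, partner A has given up 0.06 e of charge at the transition state, and partner B has taken up 0.06 e of charge at the transition state.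

Energies remain. What follows is electronic energy at M06-2X/def2-TZVP on geometries from B3LYP-D3(BJ)/def2-SVP in the gas phase wherever nothing else is named, with each barrier counted from the separated molecules. The cost for the hydroxyl-bearing molecule is 38.2 kcal/mol of electronic energy to distort partner A into its transition-state shape at B3LYP-D3(BJ)/def2-SVP in the gas phase. Beside it stands 19.1 kcal/mol of electronic energy to distort partner B into its transition-state shape at B3LYP-D3(BJ)/def2-SVP in the gas phase. Against these costs the calculation sets an electronic interaction energy of -23.8 kcal/mol between the two distorted partners at the transition state at B3LYP-D3(BJ)/def2-SVP in the gas phase. The partners face a barrier of 33.6 kcal/mol in electronic energy above the separated molecules at B3LYP-D3(BJ)/def2-SVP in the gas phase. The climb also comes out as a barrier of 41.7 kcal/mol in electronic energy above the separated molecules at M06-2X/def2-TZVP//B3LYP-D3(BJ)/def2-SVP in the gas phase. The blind forecast of 28.0 kcal/mol for the barrier in electronic energy above the separated molecules at M06-2X/def2-TZVP//B3LYP-D3(BJ)/def2-SVP in the gas phase was 13.7 kcal/mol too low.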